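Which groups sit on or next to the reacting atoms? The step as drawn is `[CH2:5]=[N+:3]=[N-:1].C1COC([C:6]#[N:2])O1>>C1COC([C:6]2=[N:2][N:1]=[N:3][CH2:5]2)O1`.

The step drawn here, read from left to right, is a 1,3-dipolar cycloaddition of a diazo compound to a nitrile.

On the diazo side, C5 carries two hydrogens, and its only other neighbour is N3. N3 stands between C5 and N1, and N1 is the terminal atom with no further substituent. On the nitrile side, C6 is the carbon of the cyano group and N2 is its nitrogen end, with nothing further attached. The one other neighbour of C6 is a ring carbon that carries one hydrogen and stands between two oxygens.

What are the molecules on each side? The first reactant, `[CH2:5]=[N+:3]=[N-:1]`, is diazomethane, with a formal plus charge on N3 and a formal minus charge on N1. The second, `[N:2]#[C:6]C1OCCO1`, is a nitrile built on a five-membered ring of three carbons and two oxygens. The product, `C1COC([C:6]2=[N:2][N:1]=[N:3][CH2:5]2)O1`, is uncharged and holds a second five-membered ring, made up of C5, C6, N2, N1 and N3, with its three nitrogens in an unbroken row.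

Which bonds are new, and which are gone? Two bonds form: C5-C6 and N1-N2. No bond breaks. C5-N3 drops to a single bond. C6-N2, triple in the nitrile, is a double bond in the product.

Reaction energies are differences between the separate, relaxed molecules of the two sides; all energies are electronic energies in the gas phase; the geometries come from B3LYP-D3(BJ)/def2-SVP and stay the same at both levels.

From B3LYP-D3(BJ)/def2-SVP to ωB97M-V/def2-TZVP this step's reaction energy goes from -14.7 kcal/mol to -17.7 kcal/mol, a shift of -3.0 kcal/mol.

In this class, with 63 steps counted, the shift has its median at -2.8 kcal/mol; -4.2 kcal/mol to -0.4 kcal/mol holds eight of ten; among those counted, this step lies inside that span.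

On a further step of the class, take 2.8 kcal/mol off its reaction energy at B3LYP-D3(BJ)/def2-SVP to estimate the one at ωB97M-V/def2-TZVP, give or take 2.4 kcal/mol (how far the span above reaches from its median); the margin is on the shift between the two levels alone, not on how accurate either level is.

This step by the rule: -14.7 kcal/mol less 2.8 kcal/mol comes to -17.5 kcal/mol; the value computed at ωB97M-V/def2-TZVP is -17.7 kcal/mol, 0.2 kcal/mol away, inside the margin.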